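The propyl member: `CCC[C:3](=[C:4]=[O:1])[C:8](C)=[O:5].CO[C:6]#[CH:2]>>CCC[c:3]1[c:4](=[O:1])[cH:2][c:6](OC)[o:5][c:8]1C`

The 3-pyridyl member: `C[C:8](=[O:5])[C:3](c1cccnc1)=[C:4]=[O:1].CO[C:6]#[CH:2]>>CO[c:6]1[o:5][c:8](C)[c:3](-c2cccnc2)[c:4](=[O:1])[cH:2]1`

Read from left to right, both reactions drawn here are of one class: each is a [4+2] cycloaddition of an alpha-oxoketene with an alkyne to a 4H-pyran-4-one.

The propyl member and the 3-pyridyl member use the same alkyne: C6 and C2 share a triple bond, with a methoxy group on C6 and a hydrogen on C2. The other partner is an alpha-oxoketene in each case. Its C3 is double-bonded to C4, and C4 is double-bonded to O1. C3 also carries C8, the carbon of an acetyl group, with O5 as the carbonyl oxygen and a methyl group on C8.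

Two bonds form: O5-C6 and C4-C2. No atom loses its link to a neighbour. C3-C4 drops to a single bond, O5-C8 drops to a single bond, C8-C3 rises to a double bond, and C6-C2 drops from a triple to a double bond.

Each product holds a ring of six atoms, five carbons and one oxygen. Going round it, O5 is joined to C6, C6 to C2, C2 to C4, C4 to C3, C3 to C8, and C8 to O5. C4 bears O1 as a ring ketone, C6 the methoxy group, C2 its hydrogen and C8 the methyl group.

The one change is the group on C3: a straight chain of three carbons in the propyl member, a 3-pyridyl ring in the 3-pyridyl member. That ring has six atoms, one of them nitrogen, and one carbon stands between its point of attachment and the nitrogen. C3 forms neither new bond; it stands next to C4, which forms C4-C2.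

No lower barrier is named where the two lie within 1.0 kcal/mol; both members' barriers are counted from the separated molecules; all barriers here are electronic energies in the gas phase; one set of geometries, from B3LYP-D3(BJ)/def2-SVP, serves both levels.

At B3LYP/def2-SVP, the propyl member has a barrier of 13.4 kcal/mol and the 3-pyridyl member one of 11.9 kcal/mol; between the two lies a gap of 1.5 kcal/mol, the 3-pyridyl member being the lower.

At B3LYP-D3(BJ)/def2-SVP the calculation gives 7.2 kcal/mol for the propyl member and 5.6 kcal/mol for the 3-pyridyl member: the two lie 1.6 kcal/mol apart, and the 3-pyridyl member has the lower barrier.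

From B3LYP/def2-SVP to B3LYP-D3(BJ)/def2-SVP the propyl member's barrier moves by -6.2 kcal/mol and the 3-pyridyl member's by -6.3 kcal/mol: the gap (the 3-pyridyl member's barrier less the propyl member's) goes from -1.5 kcal/mol to -1.6 kcal/mol and so moves by 0.1 kcal/mol.

For the 299 pairs counted in this class, which 216 reactions make up, the median size of a barrier's move is 5.7 kcal/mol, that of a gap's move 0.3 kcal/mol; 0.6 kcal/mol or less is the move of eight gaps in ten; counted over the 177 pairs whose gap is called at B3LYP/def2-SVP: the same order at B3LYP-D3(BJ)/def2-SVP in 172, the other order in none, too close to call in 5; the count takes in this pair too.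

Where a further pair of the class comes in, carry the gap over from B3LYP/def2-SVP to B3LYP-D3(BJ)/def2-SVP unchanged and allow 0.6 kcal/mol, which covers eight cases of ten; a single barrier is another matter: its median move, 5.7 kcal/mol, is at least twice the gap's, 0.3 kcal/mol; what is counted is what the change of level does to a pair's gap, not the error of either level.

Here the gap moves by 0.1 kcal/mol, which is within the allowance of 0.6 kcal/mol; the order of the two holds, with the 3-pyridyl member the lower at B3LYP/def2-SVP as at B3LYP-D3(BJ)/def2-SVP.

How often such an estimate holds was counted on some computed cases of the class; for further cases it may hold less often.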